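`C1CC[C@@H]2CC(=[C:1]([CH:7]3[CH2:6][CH2:4][CH2:3][CH2:2][CH2:5]3)[C@]12C(c1ccccc1)=C)CCCCCC`

Every bond stays in place across this step: the fused cyclopentane and cyclopentene rings, the hexyl chain, the phenylvinyl group and the link from C1 to C7 all come through untouched. We draw the molecule: `C1CC[C@@H]2CC(=[C:1]([CH:7]3[CH2:6][CH2:4][CH2:3][CH2:2][CH2:5]3)[C@]12C(c1ccccc1)=C)CCCCCC`. No bond forms or breaks: this is a cyclohexane ring moving out of its chair. The atoms that fold are C7-C5-C2-C3-C4-C6, and the ring closes through the bond from C6 back to C7. C7 is the only ring atom carrying a substituent, and that substituent is alkene carbon C1. On one side of C1 we see the alkene partner with its hexyl chain; on the other we see the quaternary ring-fusion carbon with its phenylvinyl group. Both energies and geometries were taken from OrbMol v2 (a neural network potential). We put our questions on the board. Where does C1 sit on C7, what shape does the ring reach, how far does its pucker change, and what does the journey cost? In the chair, C1 on C7 is equatorial. The ring starts as a chair and ends as a twist-boat. The potential aims to copy ωB97M-V in def2-TZVPD. The total pucker of the ring is 0.58 Å in the chair, 0.60 Å at the top of the barrier and 0.81 Å in the twist-boat. The measure is gas-phase electronic energy, from the starting form. Our path climbs to a saddle point 10.6 kcal/mol above the start. The path started from a single starting conformer. The end lies 4.4 kcal/mol above the start. From the twist-boat, the ring faces 6.2 kcal/mol for the reverse step. The other chair lies beyond this step and was not computed.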